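The forecaster thought first of a methyl group changing places across three atoms. In the reactant `N=[C:2]=[CH:4][N:9](N)[CH3:3]` the methyl carbon C3 is bonded to the nitrogen N9, which also carries an amino group. In the product `[H]/N=[C:2](/[CH:4]=[N:9]/N)[CH3:3]` the same methyl carbon is bonded to C2, the carbon that bears the imine nitrogen.

Which bonds change between the two drawn structures? C3-N9 breaks and C3-C2 forms. C2-C4 drops to a single bond, and C4-N9 rises to a double bond. The reacting atoms C3, C2, C4 and N9 form a ring of four at the transition state.

How high should the barrier be? The forecaster reasoned that a methyl group has neither a lone pair nor a pi system with which to bind both termini at once. It reasoned that the migrating carbon could therefore be only weakly bonded to C2 and to N9 in a four-centre arrangement. The forecaster argued that the lone pair on N9 would give little help, since it was thought to be used up in making the new pi bond. It thought that the nitrogen substituents would polarise the cumulated system and would ease the cost somewhat. A costly shift was therefore expected.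

How long should the two changing bonds be at the transition state? The forecaster expected both to be stretched by nearly equal amounts. It reasoned that a carbon-carbon bond would be the naturally longer of the two, so the forming contact should come out a little longer than the breaking one.

Where should the transition state lie between the two sides? The forecaster reasoned that the energy release it expected would pull the saddle point toward the reactant, while it thought that the rigidity of the four-membered arrangement would keep it balanced. The forecaster concluded that the transition state should be central.

What does the geometry of the saddle point look like? The calculation gives lengths of 2.16 Å for C3-N9 and 2.31 Å for C3-C2 at the transition state.

How far has each bond changed there? A word on terms comes here: by bond order is meant the Wiberg bond order in the IAO basis, by charge the IAO charge, at B3LYP-D3(BJ)/def2-SVP on the data set's geometries. The calculation gives a bond order of 0.43 for C3-N9 at the transition state and a bond order of 0.33 for C3-C2. On the share of each: C3-N9 has made 57% of its change in bond order, and C3-C2 has made 33% of its change in bond order. At the transition state, C3-N9 is further along than C3-C2. On average the two forming and breaking bonds stand at 45% of their change in bond order at the transition state. The two bonds of the skeleton show a bond order of 1.48 for C2-C4 and a bond order of 1.30 for C4-N9.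

How is the charge spread over the three atoms of the transfer? The calculation gives a charge of -0.45 e on C3, a charge of 0.14 e on C2 and a charge of -0.10 e on N9.

Now the energies, and the convention for them: the level is B3LYP-D3/TZVP in the gas phase and the energies are given in electronic energy, unless something else is named; a barrier is counted from the reactant as the data set optimised it on its own. The RGD1 data set reports no path followed from this saddle point at a DFT level; it assigned the saddle point to this reaction with a trained classifier; the energies, at B3LYP-D3/TZVP, are the set's own, and the bond orders and charges are ours, at B3LYP-D3(BJ)/def2-SVP on the set's geometries. The data set lists this step in the opposite direction: the side told here as the reactant is the one that it lists as the product, and the barrier told here is counted from the data set's own energies of the saddle point and of that side.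

How high is the barrier? The calculation gives a barrier of 58.9 kcal/mol in electronic energy at B3LYP-D3/TZVP in the gas phase (above the reactant as the data set optimised it on its own).

What does the step as a whole give? The calculation finds a -33.3 kcal/mol reaction energy in electronic energy at B3LYP-D3/TZVP in the gas phase (between the molecules of the two sides, each as the data set optimised it on its own).

What does the way back cost? The calculation gives a 92.2 kcal/mol reverse barrier in electronic energy at B3LYP-D3/TZVP in the gas phase (above the product as the data set optimised it on its own).

What became of the forecast, item by item? On the barrier: the blind forecast of 42.0 kcal/mol for the barrier in electronic energy at B3LYP-D3/TZVP in the gas phase (above the reactant as the data set optimised it on its own) was 16.9 kcal/mol too low.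

On the breaking bond: the blind forecast of 1.95 Å for C3-N9 at the transition state was 0.21 Å too short.

On the forming bond: the forecast of 2.05 Å for C3-C2 was 0.26 Å too short.

On the place of the transition state: the blind forecast that the transition state would be central holds: the saddle point is central.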